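A methyl group on one ring carbon and an ethoxy group on one alkyne carbon are what the drawing puts at the reacting atoms of `C[c:4]1[n:8][n:10][cH:2][n:9][n:1]1.CCO[C:5]#[CH:7]>>CCO[C:5]1=[CH:7][C@:4]2(C)[N:8]=[N:10][C@H:2]1[N:9]=[N:1]2`. The step drawn here, read from left to right, is a Diels-Alder reaction of an azine with an alkyne.

The azine on the left is a methyl tetrazine, a six-membered ring of two carbons and four nitrogens. C4 carries the methyl group and C2 carries a hydrogen. These two carbons stand opposite each other in the ring, with N1 and N8 bonded to C4 and with N9 and N10 bonded to C2. The alkyne is ethoxyacetylene, with the ethoxy oxygen on C5 and a hydrogen on C7. The product is a single bridged bicycle with C4 and C2 as its bridgeheads. The new bonds are C4-C7 and C2-C5: the methyl-bearing ring carbon joins the hydrogen-bearing alkyne carbon, and the hydrogen-bearing ring carbon joins the ethoxy-bearing alkyne carbon. Three bridges of two atoms each link the bridgeheads: N8-N10, N1-N9 and C7-C5, all drawn as double bonds. C7-C5 is the triple bond of the alkyne on the left. C4-N1, C4-N8, N9-C2 and N10-C2 are drawn as single bonds in the product. No pair of atoms loses its bond outright.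

Electronic energies in the gas phase are used throughout; the geometries come from B3LYP-D3(BJ)/def2-SVP and stay the same at both levels; reaction energies are differences between the separate, relaxed molecules of the two sides. For this step the calculation gives a reaction energy of -44.8 kcal/mol at M06-2X/def2-TZVP and of -48.5 kcal/mol at ωB97M-V/def2-TZVP; the shift is -3.7 kcal/mol. In this class, with 182 steps counted, the shift has its median at -3.1 kcal/mol; -4.0 kcal/mol to -2.2 kcal/mol holds eight of ten; this step is among those counted and lies inside that span. With a further step of this class in hand, the class's rule gives that step's reaction energy at ωB97M-V/def2-TZVP as the one at M06-2X/def2-TZVP less 3.1 kcal/mol, usually to within 0.9 kcal/mol, as far as that span reaches from the median; the margin is on the shift between the two levels alone, not on how accurate either level is. Applied to this step, the rule turns -44.8 kcal/mol into -47.9 kcal/mol (less 3.1 kcal/mol); the calculation at ωB97M-V/def2-TZVP has -48.5 kcal/mol; the difference, 0.6 kcal/mol, is inside the margin; if the 3.1 kcal/mol is left out, the gap comes to 3.7 kcal/mol.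

How often such an estimate holds was counted on some computed cases of the class; for further cases it may hold less often.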